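`C[Si](C)(C)C[C:3](C)=[O+:8][BH3-:4]`

H4-C3 and B4-H4 are the two bonds to find in this reaction: `C[Si](C)(C)C[C:3](C)=[O+:8][BH3-:4]>>C[Si](C)(C)C[C@@H:3](C)[O:8][BH2:4]`. The step drawn here, read from left to right, is a hydride shift from boron to carbon in the Lewis adduct of a borane and a carbonyl compound. What do you have on the left? One molecule, the adduct. C3 is double-bonded to O8, O8 carries a formal plus charge and is bound to B4, and B4 carries a formal minus charge and three hydrogens, H4 among them. What sits on C3? A methyl group and a methylene group that leads on to a trimethylsilyl group. And on the right? Again one molecule, and you will find no formal charge in it. H4-C3 is the new bond, and B4-H4 is gone. C3-O8 drops to a single bond. You now see four different groups on C3: H4, O8, the methyl group and the trimethylsilylmethyl group, and the drawing gives that centre a defined configuration. B4, with two hydrogens left, is bound to O8. The geometries come from B3LYP-D3(BJ)/def2-SVP and stay the same at both levels; the energies are electronic, in the gas phase; each reaction energy is taken between the reactant and the product, each at its lowest located minimum. For this step the calculation gives a reaction energy of -27.6 kcal/mol at M06-2X/def2-TZVP and of -25.9 kcal/mol at ωB97M-V/def2-TZVP; the shift is +1.7 kcal/mol. For this class (253 counted steps), the median shift is +2.2 kcal/mol, with eight of ten between +1.8 kcal/mol and +2.6 kcal/mol; this step, one of those counted, lies under that span. As to a further step of the class, the estimate of the reaction energy at ωB97M-V/def2-TZVP is the value at M06-2X/def2-TZVP plus 2.2 kcal/mol, with a margin of 0.4 kcal/mol, that span's farthest reach from its median; what the margin covers is the shift's spread among the counted steps, not the error of either level. Worked on this step, -27.6 kcal/mol plus 2.2 kcal/mol makes -25.4 kcal/mol, against -25.9 kcal/mol at ωB97M-V/def2-TZVP; the two values lie 0.5 kcal/mol apart, outside the margin.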